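In `FC(F)(F)c1ccc(-c2cc[n:7]cc2)cc1.[CH2:9]1[O:1][O:5]1>>FC(F)(F)c1ccc(-c2cc[n+:7]([O-:1])cc2)cc1.[CH2:9]=[O:5]`, N7 is bonded to two ring carbons and to nothing else, each of those carbons bears one hydrogen, and O1 and O5 are bonded to each other and each to C9, which bears two hydrogens. As drawn, from left to right, this step is an oxidation of a pyridine at nitrogen to its N-oxide by a dioxirane.

The oxidised molecule, `FC(F)(F)c1ccc(-c2cc[n:7]cc2)cc1`, is a pyridine, its six-membered ring made up of five carbons and N7. The ring carbon opposite N7 carries a benzene ring through a carbon-carbon single bond, and the benzene carbon opposite that link carries the trifluoromethyl group. The oxidant, `[CH2:9]1[O:1][O:5]1`, is the parent dioxirane, a three-membered ring of C9, O1 and O5 in which the one carbon is a methylene group.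

On the product side, `[O-:1][n+:7]1ccc(-c2ccc(C(F)(F)F)cc2)cc1` has O1 attached to N7 as a new substituent on the ring nitrogen, with a formal positive charge on N7 and a formal negative charge on O1. The second product, `[CH2:9]=[O:5]`, is formaldehyde, in which C9 holds its two hydrogens and is joined to O5.

One bond is new on the product side: N7-O1 forms. Two bonds of the dioxirane ring are gone: O1-O5 breaks and O1-C9 breaks. O5-C9 rises to a double bond. O1, bonded to two ring atoms on the left of the arrow, is bonded to N7 alone on the right. The dioxirane's three ring atoms end up in two different molecules, O1 in the first product, C9 and O5 in the second.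

A reaction energy is the difference between the separate, relaxed molecules of the two sides; both levels are run on one set of geometries, from B3LYP-D3(BJ)/def2-SVP; electronic energies in the gas phase are used throughout. The reaction energy of this step is -34.9 kcal/mol at B3LYP-D3(BJ)/def2-SVP, -27.1 kcal/mol at ωB97M-V/def2-TZVP: a shift of +7.8 kcal/mol. Among the 36 steps counted for this class, the shift has a median of +6.8 kcal/mol, eight of ten from +6.2 kcal/mol to +7.7 kcal/mol; this step is not among those counted; it lies over that span. With a further step of this class in hand, its reaction energy at B3LYP-D3(BJ)/def2-SVP plus 6.8 kcal/mol stands for the one at ωB97M-V/def2-TZVP, give or take 0.9 kcal/mol, that span's farthest reach from its median; the margin is on the shift between the two levels alone, not on how accurate either level is. For this step the rule yields -34.9 kcal/mol plus 6.8 kcal/mol, that is -28.1 kcal/mol, where ωB97M-V/def2-TZVP gives -27.1 kcal/mol; the two values lie 1.0 kcal/mol apart, outside the margin; the rule aside, 7.8 kcal/mol separates the value at B3LYP-D3(BJ)/def2-SVP from the value at ωB97M-V/def2-TZVP.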